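`C[C:3](=O)[O:5]/[C:6](C)=[CH:8]\[C:7](c1ccccc1)=[O:9]`

O9-C3 has to form and O5-C3 has to break. Those are the only two sigma bonds made or lost in this step: the acetyl group, with C3 as its carbonyl carbon, moves from O5 to O9. The starting material is `C[C:3](=O)[O:5]/[C:6](C)=[CH:8]\[C:7](c1ccccc1)=[O:9]`. O5 is bonded to C6, which also carries a methyl group and is double-bonded to C8. C8 is joined to C7, which carries the phenyl ring and the ketone oxygen O9. The product is `C[C:3](=O)[O:9]/[C:7](c1ccccc1)=[CH:8]\[C:6](C)=[O:5]`.

The chain between the two oxygens has to reorganise as well. C6-O5 rises to a double bond and C7-C8 rises to a double bond. O9-C7 drops to a single bond and C8-C6 drops to a single bond. So the double bonds trade places along the chain that runs from O9 through C7, C8 and C6 to O5, and C3 is the carbon that has to get from one end of that chain to the other. The methyl and phenyl groups swap roles: in the reactant the ester oxygen stands on the carbon with the methyl group, in the product on the carbon with the phenyl ring. Nothing joins or leaves the molecule. C8 keeps its one hydrogen, and the acetyl carbonyl oxygen stays double-bonded to C3 from end to end.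

For anyone planning around a shuffle like this, the open questions are plain. How high is the climb? Where on the path does the top lie? Does the acetyl group rest anywhere between the two oxygens? And do O5-C3 and O9-C3 change together or one after the other?

The two bonds at C3 are the ones to watch, by length and by bond order; the bond orders are of Wiberg's kind, in the IAO basis. Barriers are counted from the minimum at the reactant end of the path; unless something else is named they are given in electronic energy, in the gas phase, at B3LYP-D3(BJ)/def2-SVP.

The place to begin is C3 with its two oxygen partners, O5 and O9: at 1% of the stretch of the path in which the bonds change the electronic energy at B3LYP-D3(BJ)/def2-SVP in the gas phase is 1.9 kcal/mol above the minimum at the reactant end of the path, with O9-C3 at 2.37 Å (bond order 0.06), O5-C3 at 1.41 Å (0.91).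

The next thing to look at is the top of the climb. For that top, the calculation gives a barrier of 11.9 kcal/mol in electronic energy above the minimum at the reactant end of the path at B3LYP-D3(BJ)/def2-SVP in the gas phase. A second energy on the same geometries comes to a barrier of 13.6 kcal/mol in electronic energy above the minimum at the reactant end of the path at ωB97M-V/def2-TZVP//B3LYP-D3(BJ)/def2-SVP in the gas phase.

And where does the top lie? The transition state lies at 55% of the stretch of the path in which the bonds change, and judged by how far the bond changes have come, the transition state is central.

Beyond the transition state, the same two bonds at C3 are the ones to look at again: at 76% of the stretch of the path in which the bonds change the electronic energy at B3LYP-D3(BJ)/def2-SVP in the gas phase is 6.8 kcal/mol above the minimum at the reactant end of the path, with O9-C3 at 1.49 Å (bond order 0.79), O5-C3 at 2.05 Å (0.18).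

That leaves the two questions about the route itself. Does the acetyl group rest anywhere on its way across? The path has a single stage. And what of the timing at C3, with one oxygen arriving and the other departing? Along the path O5-C3 and O9-C3 change together.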